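Take `CN1C(=O)[CH:7]=[C:9]1C.[CH4:8]>>CN1C(=O)[CH2:7][C:9]1(C)[CH3:8]`: C7-H8 and C9-C8 form, and C8-H8 breaks. A class here gathers steps in which the same bonds change; in this step a carbon-carbon bond forms, a carbon-hydrogen bond forms, a carbon-hydrogen bond breaks and a carbon-carbon double bond becomes a single bond; its fellow members are steps that start from two molecules, from a public data set, recomputed here. Of a structure only the changing bonds, and which of them have an atom in common, decide on membership; 10 non-hydrogen atoms is the largest member's size.

What are you looking at on the left? One molecule is a ring of four atoms: a nitrogen, a carbonyl carbon, C7 and C9, with C7 and C9 joined by the double bond. The ring nitrogen carries a methyl group of its own. What sits on the two doubly bonded carbons? C7 bears one hydrogen and is bonded to the carbonyl carbon; C9 bears a methyl group and is bonded to the ring nitrogen. The other molecule is methane, and you pick out two of its atoms: its carbon, C8, and one of its four hydrogens, H8. Where does each part of methane go? H8 goes to C7, the methyl group around C8 goes to C9, and C9-C7 drops to a single bond. At the saddle point C7, H8, C8 and C9 form a ring of four atoms. In the product, C7 is a methylene carbon, and C9 bears two methyl groups beside the ring nitrogen.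

Gas phase, electronic energies, barriers from the separated molecules; the geometries come from B3LYP-D3(BJ)/def2-SVP. At B3LYP/def2-SVP this step's barrier is 68.2 kcal/mol, at B3LYP-D3(BJ)/def2-SVP 63.5 kcal/mol: a move by -4.7 kcal/mol. Its class, 86 steps computed alike, has a median of -5.7 kcal/mol for that change, with eight of ten from -7.4 kcal/mol to -4.2 kcal/mol: this step lies inside that span. An estimate for a next step of the class computed alike: its barrier at B3LYP/def2-SVP and the class's median on top, 1.7 kcal/mol either way, for the barrier at B3LYP-D3(BJ)/def2-SVP; eight of ten or more of the counted steps bear that out. With nothing added this step's barriers at B3LYP/def2-SVP and at B3LYP-D3(BJ)/def2-SVP lie 4.7 kcal/mol apart; with the median added the sum reads 62.5 kcal/mol and misses by 1.0 kcal/mol: within the allowance. This step belongs to the 86 steps counted.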